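`COC(=O)[C:9]1=[C:2](C(F)F)[N:8](C)[C:4](=[O:5])[C:7]1=[O:1]>>COC(=O)[C:9](/[C:2](C(F)F)=[N:8]/C)=[C:7]=[O:1].[C-:4]#[O+:5]`

`COC(=O)[C:9]1=[C:2](C(F)(F)F)[N:8](C)[C:4](=[O:5])[C:7]1=O>>COC(=O)[C:9](/[C:2](C(F)(F)F)=[N:8]/C)=[C:7]=O.[C-:4]#[O+:5]`

As drawn, from left to right, either reaction is a loss of carbon monoxide from a pyrrole-2,3-dione to an imidoylketene.

One swap separates the two: the difluoromethyl member has a hydrogen on the group at C2 where the trifluoromethyl member has a third fluorine. One account does for the rest. Starting material first: a five-membered ring of C9, C2, N8, C4 and C7, with the ring double bond between C9 and C2. N8 carries a methyl group, C9 a methyl ester, and C4 and C7 are neighbouring ring carbonyl carbons, O5 being the oxygen on C4. Two bonds break, N8-C4 and C4-C7, and none forms. That takes C4 out of the ring with O5 still attached and leaves an open chain. The drawn orders of four other bonds change: N8-C2 rises to a double bond, C9-C2 drops to a single bond, C7-C9 rises to a double bond, and C4-O5 rises to a triple bond. The changed group sits on C2. No bond to C2 breaks, but C2 is an end of N8-C2 and C9-C2, and it is bonded to N8, an end of a breaking bond. Products: carbon monoxide, made of C4 and O5, and the imidoylketene, in which C7 is the ketene carbon, C9 carries the methyl ester and C2, and N8 keeps its methyl group.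

The zero of both barriers is the reactant at its lowest located minimum; no structure is optimised anew in the solvent model: the geometries are the gas-phase ones; no lower barrier is named where the two lie within 1.0 kcal/mol; every barrier below is an electronic energy at B3LYP-D3(BJ)/def2-SVP.

In the gas phase the barrier is 46.5 kcal/mol for the difluoromethyl member and 43.3 kcal/mol for the trifluoromethyl member, a gap of 3.2 kcal/mol with the trifluoromethyl member as the lower.

The difluoromethyl member comes to a barrier of 49.0 kcal/mol in a conductor-like polarizable continuum model of toluene, the trifluoromethyl member to one of 45.3 kcal/mol: the trifluoromethyl member has the lower barrier, by 3.7 kcal/mol.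

Between the gas phase and the conductor-like model of toluene the two barriers move by +2.5 kcal/mol (the difluoromethyl member) and +2.0 kcal/mol (the trifluoromethyl member): the gap (the trifluoromethyl member's barrier less the difluoromethyl member's) goes from -3.2 kcal/mol to -3.7 kcal/mol and so moves by 0.5 kcal/mol.

Taking the counted pairs of the class together, 202 pairs of 139 reactions, a barrier's move has a median size of 2.7 kcal/mol, a gap's move one of 0.4 kcal/mol, and eight of ten gaps move by no more than 0.9 kcal/mol; 139 of the pairs have a gap that is called in the gas phase: in the conductor-like model of toluene the order is kept in 134 of these, turned round in none and too close to call in 5; this pair is among those counted.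

When a further pair of the class is taken up, what the gap is in the gas phase serves as the estimate in the conductor-like model of toluene, and eight of ten stay within 0.9 kcal/mol of that; a barrier by itself moves by 2.7 kcal/mol in the median, at least twice as far as a gap (0.4 kcal/mol); these numbers leave aside how near the continuum model comes to the truth.

This pair's gap moves by 0.5 kcal/mol, within the allowance of 0.9 kcal/mol; and the order stands: the lower barrier is the trifluoromethyl member's in the gas phase and in the conductor-like model of toluene.

How often such an estimate holds was counted on some computed cases of the class; for further cases it may hold less often.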